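In the reaction `C=C[C:2](C(=O)OC)=[N+:3]=[N-:5].C1[CH:8]=[CH:4]1>>C=C[C@:2]1(C(=O)OC)[N:3]=[N:5][C@H:4]2C[C@@H:8]12`, C2 of the diazo compound carries two groups besides the diazo unit: a vinyl group and a methyl ester group. Next to C2 stands N3, which bears the formal positive charge, and N5 at the end of the chain bears the formal negative charge. The partner is cyclopropene, a three-membered ring in which C8 and C4 are the two alkene carbons, each with one hydrogen, and a methylene group links them. Neither C8 nor C4 carries a substituent. The two ends of the diazo unit add across the alkene: C2 attaches to C8 as the new bond C2-C8 forms, and N5 attaches to C4 as the new bond N5-C4 forms. No bond breaks in the drawing. C2-N3 drops to a single bond, and C8-C4 drops to a single bond. The product has a new ring of five atoms, C2, N3, N5, C4 and C8, with four carbon or nitrogen neighbours on C2 and no formal charge on N3 or N5.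

The numbers of 39 reactions of our own computing, each, as drawn, a 1,3-dipolar cycloaddition of a diazo compound to an alkene, stand together on a card (a summary in numbers, counted over reactions of one class) of this reaction's class; they all pair a diazo compound with an (E)-1,2-disubstituted alkene, a (Z)-1,2-disubstituted or trisubstituted alkene, a cyclopropene, or a doubly activated cyclic alkene; their size: 9 to 12 non-hydrogen atoms in all. Energies are electronic energies at ωB97M-V/def2-TZVP//B3LYP-D3(BJ)/def2-SVP in the gas phase; a barrier counts from the separated molecules. On the card the middle eight tenths of the barriers run from 6.7 kcal/mol to 15.2 kcal/mol, around a median of 10.6 kcal/mol. Tried on its own members, each left out in turn, the median of the others misses the calculated barrier by 2.9 kcal/mol on the mean; 38% of these estimates lie within two kcal/mol. The estimate for this reaction is 10.5 kcal/mol: the median of the members beside it. Computed for this reaction itself, the barrier is 12.5 kcal/mol. The range of eight in ten of the card's barriers has this one inside it. The estimate came out 2.0 kcal/mol too low, a miss smaller than the card's mean error of 2.9 kcal/mol. At the saddle point, eight of ten of the card's reactions show C2-C8 at 2.13 Å to 2.32 Å; estimate 2.21 Å, calculation 2.32 Å; eight of ten of the card's reactions show N5-C4 at 2.16 Å to 2.43 Å; estimate 2.30 Å, calculation 2.23 Å.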